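Note to self, one step to keep in my head: `C1CC1[N+:7](=[CH2:1])[O-:3].C[C:9]#[C:5]c1ccccn1>>C[C:9]1=[C:5](c2ccccn2)[CH2:1][N:7](C2CC2)[O:3]1`.

The forecaster's first thought on seeing these structures went to the carbon end of the dipole: it mistakenly took C1 to be strongly nucleophilic with only hydrogens on it, though the nucleophilic end of a nitrone is the oxygen. The step drawn here, read from left to right, is a 1,3-dipolar cycloaddition of a nitrone to an alkyne. Partner A is `[CH2:1]=[N+:7]([O-:3])C1CC1`, which bears C1, O3 and N7, and partner B is `C[C:9]#[C:5]c1ccccn1`, which bears C5 and C9.

Reading the drawing atom by atom: C1 is the methylene carbon on N7, N7 also bears O3 and the cyclopropyl group, C5 bears the pyridine ring, and C9 bears the methyl group. C1-C5 forms, O3-C9 forms, and C1-N7 drops to a single bond. The product is a five-membered ring made of C1, C5, C9, O3 and N7, and C5-C9 is drawn there as a double bond.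

The forecaster reasoned that the pyridine ring would withdraw electron density through conjugation and, mistakenly, that this would make C5 the more electrophilic carbon, though such withdrawal makes the far carbon, C9, the more electrophilic one. It reasoned that the methyl group on C9 would be mildly donating. From those premises about C1 and C5, the forecaster thought that the carbon-carbon interaction would drive the approach, so C1-C5 should be the shorter of the two forming bonds and O3-C9 should have a longer distance. The forecaster argued that trading two pi bonds for two new single bonds should make this step strongly exothermic. It concluded that the transition state would be early, with both forming bonds still long. The forecaster reasoned that the bare nitrone carbon and the activated alkyne should push the barrier down, while the methyl group on C9 should add some resistance.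

That closes the reasoning from the drawing. On to the calculation, geometry before energy, one item at a time.

The optimised saddle point has C1-C5 at 2.20 Å at the transition state. The forecast of 2.20 Å for C1-C5 proved exactly right, which counts as a hit. Turning to the carbon-oxygen contact, the same structure has O3-C9 at 2.10 Å. The forecast of 2.35 Å for O3-C9 proved 0.25 Å too long. For scale, the ring ends up with C1-C5 at 1.51 Å at the product end of the path and O3-C9 at 1.36 Å.

Lengths alone stop there. The bond orders are of Wiberg's kind, in the IAO basis and the charges are IAO charges, at B3LYP-D3(BJ)/def2-SVP. The two new bonds carry a C1-C5 bond order of 0.32 at the transition state and an O3-C9 bond order of 0.31. The bonds already present in the partners stand at a C1-N7 bond order of 1.41, a C5-C9 bond order of 2.36 and an N7-O3 bond order of 1.21. C1-C5 has made 32% of its change in bond order, and O3-C9 has made 29% of its change in bond order. C1-C5 and O3-C9 are about equally far along at the transition state. The two forming bonds have made 30% of their change in bond order on average at the transition state. On position, the blind forecast that the transition state would be early holds: the saddle point is early. For the shape of the path, along the path the bonds change in one stage.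

Next question: which orbital pair lies closer? Partner A has the HOMO of partner A at -6.1 eV at B3LYP-D3(BJ)/def2-SVP and the LUMO of partner A at -0.8 eV at B3LYP-D3(BJ)/def2-SVP. Partner B has the HOMO of partner B at -6.5 eV at B3LYP-D3(BJ)/def2-SVP and the LUMO of partner B at -1.2 eV at B3LYP-D3(BJ)/def2-SVP. The gap from the HOMO of partner A to the LUMO of partner B at B3LYP-D3(BJ)/def2-SVP, 4.9 eV, is smaller than the gap from the HOMO of partner B to the LUMO of partner A at B3LYP-D3(BJ)/def2-SVP, 5.7 eV. How much charge has crossed between the partners? Partner A has given up 0.05 e of charge at the transition state, and partner B has taken up 0.05 e of charge at the transition state.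

Energies now. Unless something else is named, an energy here is an electronic energy with zero-point energy at ωB97M-V/def2-TZVP on geometries from B3LYP-D3(BJ)/def2-SVP in the gas phase and a barrier is counted from the separated molecules. Start with what each partner pays to reach its new shape: the electronic distortion energy of partner B at B3LYP-D3(BJ)/def2-SVP in the gas phase, 11.9 kcal/mol, is smaller than that of partner A, 16.9 kcal/mol. Bringing in the contact between the distorted partners, the 16.9 kcal/mol of electronic energy to distort partner A, the 11.9 kcal/mol of electronic energy to distort partner B and the electronic interaction energy of -20.9 kcal/mol between them add up to the barrier of 7.9 kcal/mol in electronic energy above the separated molecules at B3LYP-D3(BJ)/def2-SVP in the gas phase.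

Then the surroundings. At B3LYP-D3(BJ)/def2-SVP, in electronic energy, the SMD (solvation model based on density) continuum model of toluene in place of the gas phase raises the barrier, counted from the separated molecules, by 2.6 kcal/mol. The same comparison with the other continuum solvent: at B3LYP-D3(BJ)/def2-SVP, in electronic energy, the SMD (solvation model based on density) continuum model of acetonitrile in place of the gas phase raises the barrier, counted from the separated molecules, by 4.6 kcal/mol.

Over the whole step the calculation gives a reaction energy of -51.4 kcal/mol at ωB97M-V/def2-TZVP//B3LYP-D3(BJ)/def2-SVP in the gas phase, in electronic energy with zero-point energy, between the separate, relaxed molecules of the two sides.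

Last comes the climb itself, method by method. On the geometries optimised at B3LYP-D3(BJ)/def2-SVP, the saddle point's and those of the minima on both sides, the barrier in electronic energy with zero-point energy above the separated molecules in the gas phase comes to 9.2 kcal/mol at B3LYP-D3(BJ)/def2-SVP, 17.8 kcal/mol at B3LYP/6-31G(d), 12.0 kcal/mol at PBE0-D3(BJ)/def2-TZVP, 14.4 kcal/mol at ωB97X-D/6-311+G(d,p) and 13.9 kcal/mol at ωB97M-V/def2-TZVP. The blind forecast of 14.0 kcal/mol for the barrier in electronic energy with zero-point energy above the separated molecules at ωB97M-V/def2-TZVP//B3LYP-D3(BJ)/def2-SVP in the gas phase proved 0.1 kcal/mol too high, which counts as a hit.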